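In the reaction `Fc1ccccc1[C:3]#[N+:8][S-:6].C[C:2]#[C:5]CO>>C[c:2]1[c:3](-c2ccccc2F)[n:8][s:6][c:5]1CO`, the groups on the reacting atoms can be read straight from the drawing. C3 carries a phenyl ring with a fluorine atom on the ring carbon next to the point of attachment, and C3 is joined to N8 by a triple bond. N8 bears a formal positive charge and is bonded to S6, which bears a formal negative charge and carries no other group. So C3 and S6 are the two ends of an open chain of three atoms, with N8 in the middle.

In the alkyne, C2 and C5 are joined by a triple bond; C2 carries a methyl group and C5 a hydroxymethyl group. The two alkyne carbons therefore differ, and two ring isomers can be drawn from these molecules, with the methyl and hydroxymethyl groups exchanged. The product as drawn is the isomer in which C3 is bonded to C2 and S6 to C5. The carbon with the methyl group thus stands beside the carbon with the fluorophenyl group, and the carbon with the hydroxymethyl group stands beside sulfur.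

The product has a five-membered ring made of C2, C3, N8, S6 and C5, and it shows no formal charges. N8 stays bonded to S6, so nitrogen and sulfur are neighbours in the ring. The fluorine atom and the hydroxyl group stand outside the ring, and the phenyl ring stays on C3. Two new bonds form in this step, C3-C2 and S6-C5, and they close the ring.

Energies are electronic, at B3LYP-D3(BJ)/def2-SVP; the barrier is counted from the complex of the two partners; each number in a solvent rests on single points at the gas-phase geometries and is set against the gas phase; 0.5 kcal/mol or less counts as about the same. The calculation arrives at a barrier of 19.3 kcal/mol in the gas phase. The conductor-like model raises the barrier by 0.7 kcal/mol in acetonitrile and raises it by 0.3 kcal/mol in toluene: the second counts as about the same as in the gas phase. SMD raises the barrier by 1.4 kcal/mol in acetonitrile and raises it by 1.1 kcal/mol in toluene. For toluene SMD leaves the barrier 0.8 kcal/mol above the conductor-like model's, the larger of the two gaps between the models. By charge is meant the IAO charge. As drawn, the labelled atoms are C3, N8 and S6 of the nitrile sulfide and C2 and C5 of the alkyne; C3-C2 and S6-C5 are the bonds that form, and C3-N8 and C2-C5 are the drawn triple bonds that become ring bonds. Signs aside, the labelled atoms bear about as much charge at the transition state as at the reactant end of the path. Of every 100 steps computed alike whose labelled atoms bear about as much charge, signs aside, at the transition state, acetonitrile in the conductor-like model lowers the barrier in 46, leaves it about the same in 36 and raises it in 18: this step is one of the 18 with the higher barrier; in SMD acetonitrile raises this step's barrier.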